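The groups at the reacting atoms can be read from the reaction as drawn, `CC(=O)OC[C:6]1([Se@:2](C)=[O:7])CCC[CH2:4]1>>CC(=O)OC[C:6]1=[CH:4]CCC1.C[Se:2][OH:7]`. As drawn, from left to right, this step is a selenoxide syn elimination. The reactant is a cyclopentane whose ring carbon C6 bears no hydrogen: it carries an acetoxymethyl group, joined to the ring through its methylene carbon, and the selenium atom Se2. Se2 in turn bears a methyl group and the oxygen O7, drawn with a selenium-oxygen double bond, and it is a stereocentre as drawn. Beside C6 in the ring stands C4, a methylene carbon, and one of its two hydrogens is named H4. In the step, H4-C4 breaks and H4-O7 forms; C6-Se2 breaks, Se2-O7 drops to a single bond, and C4-C6 rises to a double bond. The organic product `CC(=O)OC[C:6]1=[CH:4]CCC1` is a cyclopentene with the acetoxymethyl group on the alkene carbon C6 and one hydrogen on C4. The selenium leaves as `C[Se:2][OH:7]`, in which Se2 bears the methyl group and O7 bears the former H4. Geometries from B3LYP-D3(BJ)/def2-SVP; on them electronic energies in the gas phase, barriers from the reactant at its lowest located minimum. Between M06-2X/def2-TZVP and ωB97M-V/def2-TZVP this step's barrier moves by +0.7 kcal/mol: from 22.5 kcal/mol to 23.2 kcal/mol. Among the 151 steps of its class computed alike the median move is +0.7 kcal/mol; between +0.4 kcal/mol and +1.1 kcal/mol lie eight of ten: this step lies inside that span. To estimate the barrier at ωB97M-V/def2-TZVP of a next step computed alike, take its barrier at M06-2X/def2-TZVP, add the median of the class and keep 0.4 kcal/mol as allowance; eight of ten or more of the counted steps lay inside. With nothing added this step's barriers at M06-2X/def2-TZVP and at ωB97M-V/def2-TZVP lie 0.7 kcal/mol apart; after the median is added the sum, 23.2 kcal/mol, stands 0.0 kcal/mol away, within the allowance. This step belongs to the 151 steps counted.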